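Which bonds have to be made and broken in `C[C:6]1=[CH:9][C:3](=O)[C@@:7]1(C)c1cccnc1>>C/[C:6]([CH:9]=[C:3]=O)=[C:7](\C)c1cccnc1`? C3-C7 is the one bond that breaks, and no new bond joins two atoms that were apart.

As drawn, from left to right, this step is an electrocyclic ring opening of a cyclobutenone to a vinylketene.

What is the molecule on the left? `C[C:6]1=[CH:9][C:3](=O)[C@@:7]1(C)c1cccnc1` is a ring of four carbon atoms, one of which bears a carbonyl oxygen. That carbon is C3, bonded to C9 and to C7. C9 carries one hydrogen and is double-bonded to C6. C6 carries a methyl group and is also bonded to C7. C7 carries a second methyl group and a pyridine ring, attached through a ring carbon, and is drawn as a stereocentre.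

What is the molecule on the right? `C/[C:6]([CH:9]=[C:3]=O)=[C:7](\C)c1cccnc1` is an open chain of these four carbons, with C3 and C7 at its two ends. C3 is now the ketene carbon, double-bonded to both C9 and its oxygen. C7 has three partners: C6, its methyl group and the pyridine ring.

What becomes of the other bonds of the chain? C3-C9 rises to a double bond. C6-C7 rises to a double bond. C9-C6 drops to a single bond.

The comparison is of electronic energies in the gas phase; each reaction energy is taken between the minima at the two ends of the path; only the level of the energy changes: the geometries are those of B3LYP-D3(BJ)/def2-SVP. The reaction energy of this step is -1.1 kcal/mol at B3LYP-D3(BJ)/def2-SVP, 1.6 kcal/mol at ωB97M-V/def2-TZVP: a shift of +2.7 kcal/mol; the reaction energy's sign turns between the two levels. Within the class, over 127 counted steps, the shift has its median at +3.3 kcal/mol; +1.9 kcal/mol to +5.0 kcal/mol holds eight of ten; this step, one of those counted, lies inside that span. With a further step of this class in hand, the reaction energy at ωB97M-V/def2-TZVP is estimated as the one at B3LYP-D3(BJ)/def2-SVP plus 3.3 kcal/mol, usually to within 1.7 kcal/mol, that span's farthest reach from its median; such a margin covers the move from one level to the other and says nothing of the error left at the second. On this step: -1.1 kcal/mol plus 3.3 kcal/mol gives 2.2 kcal/mol; the calculation at ωB97M-V/def2-TZVP has 1.6 kcal/mol; the difference, 0.6 kcal/mol, is inside the margin.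

How often such an estimate holds was counted on some computed cases of the class; for further cases it may hold less often.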